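On the left of `c1coc([C:6]([CH:4]=[CH2:9])=[O:7])c1.C1C[CH:2]=[CH:1]O1>>c1coc([C:6]2=[CH:4][CH2:9][C@@H:1]3OCC[C@@H:2]3[O:7]2)c1`, a furan ring and a vinyl group share the carbonyl carbon C6, and the ring oxygen of the other molecule sits directly on C1. As drawn, from left to right, this step is a hetero-Diels-Alder reaction of a heterodiene with an alkene. The ketone `[CH2:9]=[CH:4][C:6](=[O:7])c1ccco1` has O7 as its carbonyl oxygen on C6, C4 as the vinyl carbon with one hydrogen, and C9 as the methylene end of the vinyl group. Its furan ring is joined to C6 through the carbon next to the furan oxygen. The dihydrofuran `[CH:2]1=[CH:1]OCC1` has its double bond between C1 and C2: C1 carries the ring oxygen and one hydrogen, and C2 carries a ring methylene group and one hydrogen. On the right stands `[CH:4]1=[C:6](c2ccco2)[O:7][C@H:2]2CCO[C@H:1]2[CH2:9]1`, a bicycle in which a six-membered ring with one oxygen shares an edge with a five-membered ring with one oxygen. The new bonds are C9-C1 and O7-C2. C6-O7, C9-C4 and C1-C2 each drop to a single bond, and C4-C6 rises to a double bond. O7 is now the oxygen of the six-membered ring, joined to C6 and C2, and C9 is a ring methylene group between C4 and C1. The shared edge is C1-C2, and both of its carbons are stereocentres as drawn. Each reaction energy is taken between the separate, relaxed molecules of the two sides; only the level of the energy changes: the geometries are those of B3LYP-D3(BJ)/def2-SVP; the comparison is of electronic energies in the gas phase. This step's reaction energy reads -22.9 kcal/mol at B3LYP/def2-SVP and -29.7 kcal/mol at B3LYP-D3(BJ)/def2-SVP; the shift is -6.8 kcal/mol. Within the class, over 174 counted steps, the same change of level shifts the reaction energy by -6.8 kcal/mol in the median, by -8.8 kcal/mol to -5.6 kcal/mol in eight of ten; among those counted, this step lies inside that span. Given a further step of the class, the reaction energy at B3LYP-D3(BJ)/def2-SVP is estimated as the one at B3LYP/def2-SVP less 6.8 kcal/mol, usually to within 2.0 kcal/mol (how far the span above reaches from its median); it is the shift's spread that the margin measures: how near either level comes to the true value is another matter. Worked on this step, -22.9 kcal/mol less 6.8 kcal/mol makes -29.7 kcal/mol: the value at B3LYP-D3(BJ)/def2-SVP, to the tenth.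

How often such an estimate holds was counted on some computed cases of the class; for further cases it may hold less often.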